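The heavy-atom partner `C=[C:2]=[N:3][C:4](C)=[O:9]` carries a cumulated chain: a terminal methylene group is double-bonded to C2, and C2 is double-bonded to N3. N3 is singly bonded to C4, which bears a methyl group and the doubly bonded oxygen O9. The other partner is dihydrogen, `[H][H]`. In the product `C=[CH:2]/[N:3]=[C:4](/C)[OH:9]` C2 holds Ha and O9 holds Hb. Three bonds therefore change as drawn: C2-Ha forms, O9-Hb forms, and Hb-Ha breaks. Within the chain, C2-N3 drops to a single bond, C4-N3 rises to a double bond, and C4-O9 drops to a single bond. The atoms C2, N3, C4, O9, Hb and Ha make up a ring of six at the transition state.

From the structures the forecaster reasoned that C2 would take up Ha as a hydride-like atom and that O9 would take up Hb as a proton. It reasoned that the acyl group on N3 should sharpen the appetite of C2 for hydride, and that conjugation should push negative charge onto O9. The contact of Ha with C2 was expected to be the leading motion, with the bond within dihydrogen expected to lengthen only once that contact had developed. The bond from O9 to Hb was expected to close at the end, so that the forecaster pictured a path in two stages through one saddle point. The forecaster held that the saddle point would sit midway along the bond changes. The barrier was expected to suffer from the cost of splitting dihydrogen, and the forecaster thought that the good acceptors at both ends should ease it only in part.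

Two conventions come before the numbers: the bond orders are of Wiberg's kind, in the IAO basis, and what follows is electronic energy at B3LYP-D3(BJ)/def2-SVP in the gas phase wherever nothing else is named, with each barrier counted from the complex of the two partners.

The top of the path is the place to look at the three bonds to hydrogen side by side: 49% into the stretch of the path in which the bonds change, the electronic energy at B3LYP-D3(BJ)/def2-SVP in the gas phase stands at 21.9 kcal/mol above the complex of the two partners; C2-Ha is 1.68 Å long (bond order 0.23), O9-Hb is 1.52 Å long (0.22), Hb-Ha is 0.87 Å long (0.63). For the height of this point the calculation gives a 21.9 kcal/mol barrier in electronic energy above the complex of the two partners at B3LYP-D3(BJ)/def2-SVP in the gas phase. Beside it stands a 28.2 kcal/mol barrier in electronic energy above the complex of the two partners at ωB97M-V/def2-TZVP//B3LYP-D3(BJ)/def2-SVP in the gas phase. On the height: the blind forecast of 33.0 kcal/mol for the barrier in electronic energy above the complex of the two partners at B3LYP-D3(BJ)/def2-SVP in the gas phase came out 11.1 kcal/mol too high. On the location of the saddle point: the blind forecast that the transition state would be central does not hold: judged by how far the bond changes have come, the transition state is early.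

Beyond the top, the question is where the two hydrogen atoms stand relative to C2, O9 and each other near the product end. There the calculation gives the following: 97% into the stretch of the path in which the bonds change, the electronic energy at B3LYP-D3(BJ)/def2-SVP in the gas phase stands at -17.4 kcal/mol above the complex of the two partners; C2-Ha is 1.18 Å long (bond order 0.86), O9-Hb is 1.00 Å long (0.78), Hb-Ha is 1.42 Å long (0.05).

How do the two new bonds relate over the whole stretch? According to the calculation, along the path O9-Hb and C2-Ha change together. On the number of stages: the blind forecast that the path would run in two stages does not hold: the path runs in one stage. On the sequence of hydride contact and dihydrogen cleavage: the forecast that C2-Ha would change before Hb-Ha along the path has the numbers leaning against it: the bond orders at the transition state put Hb-Ha ahead, though its lead is not wide enough on every measure for a firm call.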